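Begin with what sits on or next to the reacting atoms, and read it off this drawing: `C[C:6]1=[CH:1][CH:11]=[C:8](C(=O)C(F)(F)F)[CH2:3][CH2:12]1.N#C/[CH:4]=[CH:10]/C#N>>C[c:6]1[cH:1][cH:11][c:8](C(=O)C(F)(F)F)[cH:3][cH:12]1.N#C[CH2:4][CH2:10]C#N`. Which atoms give up hydrogen? In `C[C:6]1=[CH:1][CH:11]=[C:8](C(=O)C(F)(F)F)[CH2:3][CH2:12]1`, a six-membered ring, you find two neighbouring ring carbons, C3 and C12, each drawn with two hydrogens; one of those on C3 is named H3, and one of those on C12 is named H12. C3 is bonded to C8, which bears the trifluoroacetyl group. C12 is bonded to C6, which bears the methyl group. And the other partner? `N#C/[CH:4]=[CH:10]/C#N` has the double bond C4-C10, with one cyano group on each carbon, the two drawn trans across that bond. As drawn, from left to right, this step is a transfer of two hydrogens from a dihydroarene to an alkene, drawn as one step.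

Which atom receives which hydrogen? H3 passes from C3 to C4: the bond H3-C3 breaks and H3-C4 forms. H12 passes from C12 to C10: the bond C12-H12 breaks and H12-C10 forms. What becomes of the carbon skeletons? In the ring, C3-C12 gains double-bond character, as do C3-C8, C12-C6 and C1-C11. C4-C10 drops to a single bond. What do you hold at the end? You hold `C[c:6]1[cH:1][cH:11][c:8](C(=O)C(F)(F)F)[cH:3][cH:12]1`, a benzene ring with the methyl group on C6 and the trifluoroacetyl group on C8, across the ring from each other, where C3 and C12 now each bear a single hydrogen; and you hold `N#C[CH2:4][CH2:10]C#N`, where C4 and C10 each carry two hydrogens and a cyano group.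

Measured from the separated molecules, the two barriers share one level, B3LYP-D3(BJ)/def2-SVP in the gas phase, which also gave geometries and harmonic frequencies; in this class two molecules meet at the saddle point. At absolute zero the vibrations still hold energy, the zero-point energy; its change up to the saddle point corrects the electronic barrier. A barrier of 17.4 kcal/mol with zero-point energy stands beside this step's electronic barrier of 20.8 kcal/mol: the correction is -3.4 kcal/mol. Counted over 50 of the class's steps, the correction has a median of -3.1 kcal/mol; the middle four fifths reach from -3.6 kcal/mol to -2.4 kcal/mol; the step told here lies inside that range. The class's lesson for a further step: electronic barrier less 3.1 kcal/mol for the barrier with zero-point energy; a margin of 0.7 kcal/mol covered at least four in five counted steps. Tried on this step: 20.8 kcal/mol with 3.1 kcal/mol taken off comes to 17.7 kcal/mol; the calculation gives 17.4 kcal/mol: 0.3 kcal/mol off, inside the margin. On the same geometries the more reliable ωB97M-V/def2-TZVP gives this step an electronic barrier of 30.9 kcal/mol.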